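Before any number is quoted, it pays to ask what the drawn structures already say. In `C[C:2](C)=[C:1]=O` the carbon C2 carries two methyl groups and is doubly bonded to C1, which in turn is doubly bonded to oxygen. In `C1[CH:6]=[CH:8]1` the atoms C6 and C8 share a double bond inside a three-membered ring, each bears one hydrogen, and both are tied to the same methylene carbon. The product `C[C:2]1(C)[C:1](=O)[C@@H:6]2C[C@H:8]12` holds a four-membered ring joined to the three-membered one. To get there, C2-C8 forms and C1-C6 forms, while C2-C1 drops to a single bond and C6-C8 drops to a single bond. The carbonyl group stays on C1 and the two methyl groups stay on C2.

How high is the saddle point that stands between the two molecules and the bicyclic ketone? And is there one answer to that question, or several? A height means nothing until its convention is fixed: what follows is electronic energy at ωB97M-V/def2-TZVP on geometries from B3LYP-D3(BJ)/def2-SVP in the gas phase wherever nothing else is named, with each barrier counted from the separated molecules.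

With that settled, the saddle point stands as a 19.2 kcal/mol barrier in electronic energy above the separated molecules at ωB97M-V/def2-TZVP//B3LYP-D3(BJ)/def2-SVP in the gas phase. This is the bare quantity, with nuclei at rest. What does vibration at absolute zero do to it? According to the frequencies, going from electronic energy to electronic energy with zero-point energy at B3LYP-D3(BJ)/def2-SVP in the gas phase moves the barrier, counted from the separated molecules, by 0.8 kcal/mol, which counts as about the same. The corrected value is a 20.0 kcal/mol barrier in electronic energy with zero-point energy above the separated molecules at ωB97M-V/def2-TZVP//B3LYP-D3(BJ)/def2-SVP in the gas phase.

What comes of the thermal terms? Here going from electronic energy to enthalpy at B3LYP-D3(BJ)/def2-SVP in the gas phase moves the barrier, counted from the separated molecules, by 0.0 kcal/mol, which counts as about the same.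

The next thing to know is the free energy, the quantity that a rate depends on. For this step going from electronic energy to free energy (harmonic, 1 atm) at B3LYP-D3(BJ)/def2-SVP in the gas phase raises the barrier, counted from the separated molecules, by 12.2 kcal/mol. The computed result is a 31.4 kcal/mol barrier in free energy (harmonic, 1 atm) above the separated molecules at ωB97M-V/def2-TZVP//B3LYP-D3(BJ)/def2-SVP in the gas phase.

A sceptic then asks how far this figure depends on treating soft vibrations as harmonic. With the other treatment of those modes the calculation yields a 31.6 kcal/mol barrier in free energy (low modes after Grimme, 1 atm) above the separated molecules at ωB97M-V/def2-TZVP//B3LYP-D3(BJ)/def2-SVP in the gas phase.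

One choice remains, the reference concentration. The standard state of a free energy for dissolved species is a fixed reference concentration of one mole per litre for every species, in place of the reference pressure used for gases. With the harmonic treatment kept, going from electronic energy to free energy (harmonic, 1 M) at B3LYP-D3(BJ)/def2-SVP in the gas phase raises the barrier, counted from the separated molecules, by 10.3 kcal/mol. The same saddle point is then a 29.5 kcal/mol barrier in free energy (harmonic, 1 M) above the separated molecules at ωB97M-V/def2-TZVP//B3LYP-D3(BJ)/def2-SVP in the gas phase. With both choices changed, soft modes and concentration, the same height appears as a 29.7 kcal/mol barrier in free energy (low modes after Grimme, 1 M) above the separated molecules at ωB97M-V/def2-TZVP//B3LYP-D3(BJ)/def2-SVP in the gas phase.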